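`COC(=O)[C:4]1=[C:1](c2cc(F)cc(F)c2)[C@H:5]2O[C@@H:9]1[CH:7]=[CH:2]2`

Notes to self, on what "the barrier" of one saddle point means. C4 carries the methyl ester and C1 carries the difluorophenyl ring, and the two carbons share a double bond in the bicyclic skeleton. Right next to them stand the bridgeheads: C5 is bonded to C1, C9 is bonded to C4, and each bridgehead holds one hydrogen and the bridging oxygen. C2 sits on C5, C7 sits on C9, and C2-C7 is the other double bond. The reaction as drawn: `COC(=O)[C:4]1=[C:1](c2cc(F)cc(F)c2)[C@H:5]2O[C@@H:9]1[CH:7]=[CH:2]2>>COC(=O)[C:4]#[C:1]c1cc(F)cc(F)c1.o1[cH:5][cH:2][cH:7][cH:9]1`.

As drawn, from left to right, this step is a retro-Diels-Alder loss of an alkyne from a 7-oxanorbornadiene to a furan.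

Reading the two sides against each other, two bonds break, C5-C1 and C9-C4. C4-C1 is drawn double on the left and triple on the right. On the furan side, C5-C2 rises to a double bond, C7-C9 rises to a double bond, and C2-C7 drops to a single bond. All of this belongs to the same step. How high is the saddle point above the reactant? What number does that one saddle point carry in each kind of energy? And where does the step end?

What follows is electronic energy at ωB97M-V/def2-TZVP on geometries from B3LYP-D3(BJ)/def2-SVP in the gas phase wherever nothing else is named, with each barrier counted from the reactant at its lowest located minimum. Start with the bare electronic energy: the saddle point carries a 41.4 kcal/mol barrier in electronic energy above the reactant at its lowest located minimum at ωB97M-V/def2-TZVP//B3LYP-D3(BJ)/def2-SVP in the gas phase. Next along, the same saddle point has a 38.5 kcal/mol barrier in electronic energy with zero-point energy above the reactant at its lowest located minimum at ωB97M-V/def2-TZVP//B3LYP-D3(BJ)/def2-SVP in the gas phase. The kind after that brings a 39.3 kcal/mol barrier in enthalpy above the reactant at its lowest located minimum at ωB97M-V/def2-TZVP//B3LYP-D3(BJ)/def2-SVP in the gas phase. Then comes a 36.1 kcal/mol barrier in free energy (harmonic, 1 atm) above the reactant at its lowest located minimum at ωB97M-V/def2-TZVP//B3LYP-D3(BJ)/def2-SVP in the gas phase. The same correction, taken on the geometry level: going from electronic energy to free energy (harmonic, 1 atm) at B3LYP-D3(BJ)/def2-SVP in the gas phase lowers the barrier, counted from the reactant at its lowest located minimum, by 5.2 kcal/mol.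

The treatment of low modes after Grimme gives each vibration an entropy between that of a harmonic oscillator and that of a free rotor, closer to the rotor the softer the vibration, and it leaves zero-point energy and enthalpy harmonic. With that treatment the saddle point has a 37.2 kcal/mol barrier in free energy (low modes after Grimme, 1 atm) above the reactant at its lowest located minimum at ωB97M-V/def2-TZVP//B3LYP-D3(BJ)/def2-SVP in the gas phase.

The standard state remains. The harmonic treatment now gives a 36.1 kcal/mol barrier in free energy (harmonic, 1 M) above the reactant at its lowest located minimum at ωB97M-V/def2-TZVP//B3LYP-D3(BJ)/def2-SVP in the gas phase. The treatment after Grimme gives a 37.2 kcal/mol barrier in free energy (low modes after Grimme, 1 M) above the reactant at its lowest located minimum at ωB97M-V/def2-TZVP//B3LYP-D3(BJ)/def2-SVP in the gas phase.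

Now the far end of the path. The step shows a reaction energy of 9.7 kcal/mol in electronic energy between the minima at the two ends of the path at B3LYP-D3(BJ)/def2-SVP in the gas phase. It also shows a reaction energy of 13.6 kcal/mol in electronic energy between the minima at the two ends of the path at ωB97M-V/def2-TZVP//B3LYP-D3(BJ)/def2-SVP in the gas phase.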